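What becomes of this ether, atom by atom, and what can I carry over to a further step of its kind?

Start with the groups around the reacting atoms in `C/[CH:2]=[CH:4]/[CH2:13][O:8][c:9]1[cH:11][cH:6][c:10](CO)[cH:1][cH:7]1>>C[C@H:2]([CH:4]=[CH2:13])[C@H:11]1[C:9](=[O:8])[CH:7]=[CH:1][C:10](CO)=[CH:6]1`: a methyl group sits on C2, one end of the alkene C4-C2, and the other alkene carbon, C4, is joined to the methylene carbon C13. O8 links C13 to the ring carbon C9. C11, next to C9 in the ring, carries one hydrogen, and a hydroxymethyl group stands on C10, across the ring from C9.

As drawn, from left to right, this step is a Claisen-type [3,3]-sigmatropic rearrangement of an allyl vinyl or allyl aryl ether, sulfide or amine.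

The reactant is an ether whose oxygen joins a benzene ring to a four-carbon chain with one double bond. The product is a six-membered ring ketone with two carbon-carbon double bonds in the ring and a side chain on C11. C11-C2 is the new bond on the product side, and O8-C13 is gone. C9-O8 rises to a double bond, the carbonyl of the ketone. In the chain, C13-C4 rises to a double bond and C4-C2 drops to a single bond. C2 then bears a vinyl group, the methyl group, one hydrogen and C11. In the ring, C11-C9, C9-C7, C11-C6 and C10-C1 each drop to a single bond, while C6-C10 and C1-C7 each rise to a double bond. Both C2 and C11 are drawn as stereocentres.

Electronic energies in the gas phase are used throughout; each reaction energy is taken between the reactant and the product, each at its lowest located minimum; the geometries come from B3LYP-D3(BJ)/def2-SVP and stay the same at both levels. The reaction energy of this step is 13.8 kcal/mol at M06-2X/def2-TZVP, 10.1 kcal/mol at ωB97M-V/def2-TZVP; that is a shift of -3.7 kcal/mol. In this class, with 2,197 steps counted, shifts run from -3.4 kcal/mol to -1.4 kcal/mol in eight cases of ten, with a median of -2.6 kcal/mol; among those counted, this step lies under that span. On a further step of the class, the class's rule gives its reaction energy at ωB97M-V/def2-TZVP as the one at M06-2X/def2-TZVP less 2.6 kcal/mol, give or take 1.2 kcal/mol, that span's farthest reach from its median; that margin is on the change of level alone. Worked on this step, 13.8 kcal/mol less 2.6 kcal/mol makes 11.2 kcal/mol, where ωB97M-V/def2-TZVP gives 10.1 kcal/mol; the difference, 1.1 kcal/mol, is inside the margin; since the margin is the span's longer side, a step beyond the end nearer the median can still lie inside it.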